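Both reactants carry their substituents directly on the reacting atoms. In `C/[N+:9]([CH2-:8])=[CH:4]/C`, N9 bears a methyl group and a positive formal charge. It is bonded to C8, a methylene end with a negative formal charge, and doubly bonded to C4, which holds one hydrogen and a methyl group. In `CCOC[C:2]#[CH:6]`, C2 and C6 are joined by a triple bond: C6 is the terminal carbon with its hydrogen, and C2 bears the ethoxymethyl group. Each molecule has one substituted and one unsubstituted reacting carbon, and two pairings are open.

In the substituted carbon at unsubstituted carbon path, drawn as `C/[N+:9]([CH2-:8])=[CH:4]/C.CCOC[C:2]#[CH:6]>>CCOC[C:2]1=[CH:6][C@H:4](C)[N:9](C)[CH2:8]1`, C4-C6 and C8-C2 form, and the ring of five atoms in `CCOC[C:2]1=[CH:6][C@H:4](C)[N:9](C)[CH2:8]1` closes. The two substituted carbons C4 and C2 are then linked through C6. In the substituted carbon at substituted carbon path, drawn as `C/[N+:9]([CH2-:8])=[CH:4]/C.CCOC[C:2]#[CH:6]>>CCOC[C:2]1=[CH:6][CH2:8][N:9](C)[C@@H:4]1C`, C4-C2 and C8-C6 form, and the ring of `CCOC[C:2]1=[CH:6][CH2:8][N:9](C)[C@@H:4]1C` closes with C4 and C2 as direct neighbours. Both paths share the other drawn changes: C4-N9 drops to a single bond, and the triple bond between C2 and C6 becomes the double bond of the ring.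

From the structures one would expect that the methyl group on C4 and the ethoxymethyl group on C2 would approach each other through a forming C4-C2 bond. The forecaster reasoned that pairing C4 with C6 and C8 with C2 would keep the two groups apart across the ring. The forecaster thought, probably mistakenly, that the methyl group would make C4 the more nucleophilic terminus, a role that more likely falls to the unsubstituted C8. It reasoned that the substituent on C2 would push the larger accepting coefficient onto C6. From those premises it argued that joining C4 to C6 would pair the two large coefficients. The forecaster judged that both effects would point toward the same pairing. The forecaster expected that the substituted carbon at unsubstituted carbon path would have the lower barrier.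

Unless the sentence names something else, read every energy as electronic energy at ωB97M-V/def2-TZVP on geometries from B3LYP-D3(BJ)/def2-SVP in the gas phase and every barrier as measured from the separated molecules. The blind forecast that the substituted carbon at unsubstituted carbon path would have the lower barrier does not hold: the barrier in electronic energy above the separated molecules at ωB97M-V/def2-TZVP//B3LYP-D3(BJ)/def2-SVP in the gas phase on the substituted carbon at substituted carbon path, 0.6 kcal/mol, and that on the substituted carbon at unsubstituted carbon path, -0.1 kcal/mol, are about the same. Stated as a gap between the two saddle points, the barrier in electronic energy above the separated molecules at ωB97M-V/def2-TZVP//B3LYP-D3(BJ)/def2-SVP in the gas phase of the substituted carbon at unsubstituted carbon path and that of the substituted carbon at substituted carbon path lie 0.7 kcal/mol apart, which counts as about the same. The substituted carbon at unsubstituted carbon path and the substituted carbon at substituted carbon path lie too close to name a winner. For the two ring products, the reaction energy in electronic energy between the separate, relaxed molecules of the two sides at ωB97M-V/def2-TZVP//B3LYP-D3(BJ)/def2-SVP in the gas phase on the substituted carbon at substituted carbon path, -86.2 kcal/mol, and that on the substituted carbon at unsubstituted carbon path, -86.4 kcal/mol, are about the same.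

What do the two transition states look like? Each holds a ring of five reacting atoms, and the two differ in which carbon of the one reactant faces which carbon of the other. By bond order is meant the Wiberg bond order in the IAO basis, by charge the IAO charge, at B3LYP-D3(BJ)/def2-SVP. The two new bonds of each path can now be compared directly. C4-C6 and C8-C2 are about equally far along at the transition state of the substituted carbon at unsubstituted carbon path, and at the transition state of the substituted carbon at substituted carbon path, C8-C6 and C4-C2 are about equally far along. The transition state is early in both paths. The two paths are about the same in the mean share of their change in bond order that the two forming bonds have made, the charge on C4 and the synchronicity, all at the transition state.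

The carbons that carry no methyl group remain to be compared. On the path that joins C8 to C2, the computed structure carries a charge of -0.33 e on C8 at the transition state of the substituted carbon at unsubstituted carbon path, a charge of -0.27 e on C6 and a charge of -0.09 e on C2. On the path that joins C8 to C6, the same three carbons carry a charge of -0.31 e on C8 at the transition state of the substituted carbon at substituted carbon path, a charge of -0.10 e on C2 and a charge of -0.26 e on C6.

One further pair of barriers closes the comparison. The barrier in electronic energy above the separated molecules at B3LYP-D3(BJ)/def2-SVP in the gas phase on the substituted carbon at substituted carbon path, -2.2 kcal/mol, and that on the substituted carbon at unsubstituted carbon path, -2.7 kcal/mol, are about the same.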